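Which bonds have to be made and broken between the labelled atoms in `CC(=O)[N-:2]/[N+:9](C)=[N:4]/C.C/[CH:7]=[CH:8]\C>>CC(=O)[N:2]1[N:9](C)[N:4](C)[C@@H:7](C)[C@H:8]1C`? The step drawn here, read from left to right, is a 1,3-dipolar cycloaddition of an azimine to an alkene.

N4-C7 and N2-C8 are the two bonds to be made, and neither has a counterpart on the reactant side. N4-C7 joins the nitrogen end bearing a methyl group to one alkene carbon, and N2-C8 joins the nitrogen end bearing an acetyl group to the other. N4-N9 drops to a single bond, and C7-C8 drops to a single bond; neither link between these atoms is lost outright.

The azimine `C/[N:4]=[N+:9](\C)[N-:2]C(C)=O` is an open chain of three nitrogens, N2, N9 and N4. N2 is its negatively charged end and carries the acetyl group. N9, the middle atom, carries the positive charge and a methyl group. N4, the other end, is doubly bonded to N9 and carries a methyl group.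

The alkene `C/[CH:7]=[CH:8]\C` is a cis alkene, with C7 doubly bonded to C8 and a methyl group on each of these carbons.

The product `CC(=O)[N:2]1[C@H:8](C)[C@H:7](C)[N:4](C)[N:9]1C` is a single molecule, a saturated five-membered ring of N2, N9, N4, C7 and C8. As drawn, it has no formal charges. C7 and C8 are stereocentres in this ring, and their two methyl groups stand cis.

Everything here is at B3LYP-D3(BJ)/def2-SVP in the gas phase, the geometries and harmonic frequencies too; both reaction energies are taken between the separate, relaxed molecules of the two sides, the reactant side's energy being taken off the product side's; throughout this class two molecules become one. For this step the calculation gives a reaction energy of -48.6 kcal/mol in electronic energy and of -43.5 kcal/mol with zero-point energy: its correction is +5.1 kcal/mol. Every vibration keeps some energy even at absolute zero, its zero-point energy; where two molecules join, part of their translation and rotation turns into new vibrations, which add to the product side's zero-point energy. Over all 22,029 computed steps in which two molecules become one, whatever their class, none larger than 28 non-hydrogen atoms, the middle one of the corrections is +4.5 kcal/mol; four in five stay between +3.4 kcal/mol and +5.6 kcal/mol; without a class to go by, the estimate is the electronic reaction energy plus 4.5 kcal/mol, give or take 1.1 kcal/mol. That count is mostly of cycloadditions, though, and a whole class of any kind can lie outside its margin. For the 232 steps counted in this class alone the correction has a median of +4.6 kcal/mol and spans +4.2 kcal/mol to +5.1 kcal/mol in four cases of five; this step lies at the upper end of that range. The class's rule gives a further step's reaction energy with zero-point energy as its electronic reaction energy plus 4.6 kcal/mol, give or take 0.5 kcal/mol (how far that range reaches from its median); both margins are on the correction between the two kinds of energy, neither on the level's own error. On this step the coarser rule gives -44.1 kcal/mol against -43.5 kcal/mol computed: 0.6 kcal/mol apart, inside the coarser rule's margin of 1.1 kcal/mol. With the class's median instead, -48.6 kcal/mol plus 4.6 kcal/mol makes -44.0 kcal/mol, 0.5 kcal/mol away from the computed -43.5 kcal/mol, inside the class's margin of 0.5 kcal/mol; on this step the class's rule is the closer of the two.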